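`COC(=O)[N-:8]/[N+:1](C)=[N:7]/C.FC[C:3]#[CH:9]>>COC(=O)[N:8]1[N:1](C)[N:7](C)[C:3](CF)=[CH:9]1`

`C/[N:7]=[N+:1](\C)[N-:8]C1CC1.FC[C:3]#[CH:9]>>C[N:7]1[N:1](C)[N:8](C2CC2)[CH:9]=[C:3]1CF`

Read from left to right, both reactions drawn here are of one class: each is a 1,3-dipolar cycloaddition of an azimine to an alkyne.

Both members share one alkyne and one azimine core. The alkyne is a terminal one: C3 carries a fluoromethyl group, C9 carries a hydrogen, and a triple bond joins C3 and C9. The azimine is a chain of three nitrogen atoms, N7, N1 and N8. N1 stands in the middle with a methyl group and a formal positive charge; N7 carries a methyl group and is drawn double-bonded to N1; N8 carries a formal negative charge and is joined to N1 by a single bond. In both members, two bonds form: N7-C3 and N8-C9. As drawn, N7-N1 drops to a single bond, and C3-C9 becomes a double bond. The one group that is changed stands on N8, an atom that gains a bond in the reaction: the methoxycarbonyl member has a methoxycarbonyl group there, joined through its carbonyl carbon, and the cyclopropyl member has a cyclopropyl ring, joined through a ring carbon. Each product is a neutral five-membered ring of N8, N1, N7, C3 and C9, and every substituent stays on its atom.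

The energies at both levels rest on the geometries optimised at B3LYP-D3(BJ)/def2-SVP; the two barriers have one kind of zero: the separated molecules; the barriers are told in electronic energy, in the gas phase; no lower barrier is named where the two lie within 1.0 kcal/mol.

At B3LYP-D3(BJ)/def2-SVP the barrier is 4.4 kcal/mol for the methoxycarbonyl member and 9.8 kcal/mol for the cyclopropyl member; the methoxycarbonyl member's is the lower by 5.4 kcal/mol.

The methoxycarbonyl member comes to a barrier of 9.3 kcal/mol at B3LYP-D3(BJ)/def2-TZVP, the cyclopropyl member to one of 14.1 kcal/mol: the two lie 4.8 kcal/mol apart, and the methoxycarbonyl member has the lower barrier.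

The change from B3LYP-D3(BJ)/def2-SVP to B3LYP-D3(BJ)/def2-TZVP moves the methoxycarbonyl member's barrier by +4.9 kcal/mol and the cyclopropyl member's by +4.3 kcal/mol; with its sign, as the cyclopropyl member's barrier less the methoxycarbonyl member's, the gap reads +5.4 kcal/mol and then +4.8 kcal/mol: a move of 0.6 kcal/mol.

Among 532 counted pairs that 359 reactions of the class form, barriers move by 5.1 kcal/mol in the median, gaps by 0.6 kcal/mol, each taken without its sign; in eight of ten pairs the gap moves by 1.4 kcal/mol at most; 355 of the pairs have a gap that is called at B3LYP-D3(BJ)/def2-SVP: at B3LYP-D3(BJ)/def2-TZVP the order is kept in 311 of these, turned round in none and too close to call in 44; this pair is one of those counted.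

With a further pair of the class in view, take the gap at B3LYP-D3(BJ)/def2-SVP as the estimate of the gap at B3LYP-D3(BJ)/def2-TZVP, usually to within 1.4 kcal/mol; the barriers themselves move at least twice as far: 5.1 kcal/mol in the median against 0.6 kcal/mol; these numbers leave aside how near either level comes to the truth.

This pair's gap moves by 0.6 kcal/mol, within the 1.4 kcal/mol that eight of ten keep; the pair's order holds: the methoxycarbonyl member has the lower barrier at B3LYP-D3(BJ)/def2-SVP and at B3LYP-D3(BJ)/def2-TZVP.

How often such an estimate holds was counted on some computed cases of the class; for further cases it may hold less often.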